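Here is the step as drawn, and we read it slowly: `C[N+:6](=[CH2:7])[CH2-:2].CCC[C:5]#[C:1]C>>CCC[C:5]1=[C:1](C)[CH2:7][N:6](C)[CH2:2]1`. On the left, N6 carries a methyl group and two methylene ends, C7 joined to it by a double bond and C2 by a single bond. On the right stands the triple bond C1-C5: C1 carries a methyl group, C5 a propyl chain, and neither carries a hydrogen. The labels tell us which end meets which: C7 joins C1, the carbon with the methyl group, and C2 joins C5, the carbon with the propyl chain. Two bonds form, C7-C1 and C2-C5, and the product is drawn with a ring of five atoms that holds N6. C7-N6 drops to a single bond, and C1-C5 stands in the product as a double bond. The methyl group on N6, the methyl group on C1 and the propyl chain on C5 stay in place in the drawing.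

As drawn, from left to right, this step is a 1,3-dipolar cycloaddition of an azomethine ylide to an alkyne.

Two conventions go on the board now. For all that comes, unless the sentence names something else, read every energy as electronic energy at B3LYP-D3(BJ)/def2-SVP in the gas phase and every barrier as measured from the complex of the two partners. By bond order is meant the Wiberg bond order in the IAO basis, by charge the IAO charge.

We begin the walk with the two pairs of atoms that have to join, C7 with C1 and C2 with C5. In the calculation, at 3% of the stretch of the path in which the bonds change, the electronic energy at B3LYP-D3(BJ)/def2-SVP in the gas phase is 3.3 kcal/mol above the complex of the two partners, with C7-C1 at 2.85 Å (bond order 0.06), C2-C5 at 2.82 Å (0.06).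

Where on the path does the transition state lie? The transition state comes at 30% of the stretch of the path in which the bonds change. What do C7-C1 and C2-C5 look like at that place? At 30% of the stretch of the path in which the bonds change, the electronic energy at B3LYP-D3(BJ)/def2-SVP in the gas phase is 5.5 kcal/mol above the complex of the two partners, with C7-C1 at 2.51 Å (bond order 0.20), C2-C5 at 2.50 Å (0.20). For the height of this saddle point the calculation gives a barrier that comes to 5.5 kcal/mol in electronic energy above the complex of the two partners at B3LYP-D3(BJ)/def2-SVP in the gas phase. Right beside it stands a barrier that comes to 6.7 kcal/mol in electronic energy above the complex of the two partners at ωB97M-V/def2-TZVP//B3LYP-D3(BJ)/def2-SVP in the gas phase. How far have the two forming bonds come at the transition state? At the transition state the two forming bonds stand, on average, at 19% of their change in bond order; under 40% counts as early and over 60% as late, so it is early; the per cent of the stretch measures something else, the place on the way. Is one of C7-C1 and C2-C5 ahead there? C2-C5 and C7-C1 are about equally far along at the transition state.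

Do the two bonds change together, or one after the other? Along the path C7-C1 and C2-C5 change together. Bond by bond, C7-C1 reaches half of its change at 53% of the stretch of the path in which the bonds change, and C2-C5 reaches half of its change at 53% of that stretch. Along the path the bonds change in one stage.

We look once more at C7-C1 and C2-C5. In the computed path, at 99% of the stretch of the path in which the bonds change, the electronic energy at B3LYP-D3(BJ)/def2-SVP in the gas phase is 58.6 kcal/mol below the complex of the two partners, with C7-C1 at 1.59 Å (bond order 0.96), C2-C5 at 1.61 Å (0.95). The path goes on beyond the point at 99% of that stretch: the energy there is still 16.8 kcal/mol above the minimum at the product end of the path. The calculation finds a reaction energy of -75.4 kcal/mol in electronic energy between the minima at the two ends of the path at B3LYP-D3(BJ)/def2-SVP in the gas phase.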